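What could anyone know of this step before a calculation? The forecaster saw the structures, the bonds that change, the level and the medium, and it saw no number. The step as drawn is `COc1cc(-c2ccccc2)nc(/C=N/O)c1[S@@:1]([CH2:3][CH:2]=[CH2:5])=[O:4]>>c1(c([S:1][O:4][CH2:5][CH:2]=[CH2:3])c(/C=N/O)nc(c1)-c1ccccc1)OC`. The drawing shows a [2,3]-sigmatropic shift of an allyl sulfoxide.

In the reactant, S1 carries O4, the pyridine ring and the allyl chain through C3, and C5 is the terminal alkene carbon. The ring also bears a methoxy group, a phenyl group and an oxime group. In the product, O4 is bonded to S1 and C5, and C2 and C3 share the double bond. So C5-O4 forms and C3-S1 breaks.

What could a reader of these structures say about the barrier and the two lengths? The forecaster reasoned that the sulfur-carbon bond was weak and that the sulfinyl oxygen was a good internal nucleophile. It expected the electron-poor pyridine ring to lower the barrier slightly. It expected the ortho oxime to stabilise the polar sulfoxide in the reactant, which would raise the barrier somewhat. The forecaster judged that these effects would roughly offset. The forecaster expected a transition state late in sulfur-carbon cleavage, with C3-S1 clearly stretched. It expected the forming C5-O4 bond to be long but clearly engaged.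

None of that reasoning supplies a height or a distance, and for those a calculation has to speak. Behind both energies and geometries stands OrbMol v2, which is a neural network potential. One convention comes next: numbers mean gas-phase electronic energy, measured from the path's first minimum, unless noted.

How high, then, is the saddle point? The computation finds a barrier of 23.6 kcal/mol. The blind forecast of 20.0 kcal/mol for the barrier proved 3.6 kcal/mol too low. What separates reactant and product in energy? Here this step has a -3.9 kcal/mol reaction energy, between the minima at either end. One initial conformer underlies the barrier.

For the bonding, GFN2-xTB supplied the Wiberg bond orders. S1-O4 is drawn double in the reactant and single in the product. In the reactant C5-C2 is drawn double and C2-C3 single, and the product has them the other way round. What do these bonds look like at the transition state? The computed structure has an S1-O4 bond order of 1.63 at the saddle point, with a C2-C3 bond order of 1.47 and a C5-C2 bond order of 1.47. The two bonds drawn as forming and breaking carry a C5-O4 bond order of 0.33 and a C3-S1 bond order of 0.38.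

What remains is distance. How long is the breaking bond? The optimised structures give a C3-S1 separation of 1.84 Å at the start of the path and C3-S1 measuring 2.40 Å in the transition structure. The guess of 2.40 Å for C3-S1 turned out right to the printed digit. And the forming bond? In the calculation, the structures have a C5-O4 distance of 1.44 Å at the path's end and C5-O4 measuring 2.02 Å at the saddle point. The guess of 2.10 Å for C5-O4 ended up 0.08 Å too long. The potential was built to copy ωB97M-V with def2-TZVPD. The energy of the saddle point was lowered by three tenths of a kcal/mol, a shift fitted to DFT on steps of this kind. The gas-phase reaction energy does not settle the direction: in solution an allylic sulfoxide is usually more stable than its sulfenate, though less so with an electron-poor ring on sulfur.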